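Question: what is meant by the barrier of the addition of `N#CC[N:8]=[N+:1]=[N-:5]` to `C[C:6]1=[CH:3]C1`, and how does the quoted value depend on the kind of energy and on the starting point of the count?

Two bonds have to be made, N8-C6 and N5-C3, and as drawn no bond is broken. C6 carries the methyl group and N8 carries the cyanomethyl group, and the product is `C[C@]12C[C@H]1N=NN2CC#N`. The whole step, with labels, is `N#CC[N:8]=[N+:1]=[N-:5].C[C:6]1=[CH:3]C1>>C[C@:6]12C[C@H:3]1[N:5]=[N:1][N:8]2CC#N`. At the transition state the reacting atoms form a ring of five atoms. There is one saddle point here. How high does it lie, and from where is that height counted?

A convention comes before any value: energies are given in electronic energy at ωB97M-V/def2-TZVP//B3LYP-D3(BJ)/def2-SVP in the gas phase, unless something else is named, and a barrier is counted from the separated molecules. Under this convention the calculation finds a barrier of 14.0 kcal/mol in electronic energy above the separated molecules at ωB97M-V/def2-TZVP//B3LYP-D3(BJ)/def2-SVP in the gas phase.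

Now the kind of energy is changed, one kind after the other. With the vibrational ground level included, the saddle point has a barrier of 14.9 kcal/mol in electronic energy with zero-point energy above the separated molecules at ωB97M-V/def2-TZVP//B3LYP-D3(BJ)/def2-SVP in the gas phase. The enthalpy of activation is the enthalpy of the transition state minus the enthalpy of the reactants, that is, the electronic energy difference with zero-point and thermal terms added. For this step it comes out as a barrier of 14.3 kcal/mol in enthalpy above the separated molecules at ωB97M-V/def2-TZVP//B3LYP-D3(BJ)/def2-SVP in the gas phase. What happens on the way to the free energy? The computed answer is a barrier of 27.4 kcal/mol in free energy (harmonic, 1 atm) above the separated molecules at ωB97M-V/def2-TZVP//B3LYP-D3(BJ)/def2-SVP in the gas phase. On the geometry level alone, going from electronic energy to free energy (harmonic, 1 atm) at B3LYP-D3(BJ)/def2-SVP in the gas phase raises the barrier, counted from the separated molecules, by 13.5 kcal/mol. Treating the low modes differently leads to a barrier of 27.9 kcal/mol in free energy (low modes after Grimme, 1 atm) above the separated molecules at ωB97M-V/def2-TZVP//B3LYP-D3(BJ)/def2-SVP in the gas phase. Changing the standard state as well leaves a barrier of 26.0 kcal/mol in free energy (low modes after Grimme, 1 M) above the separated molecules at ωB97M-V/def2-TZVP//B3LYP-D3(BJ)/def2-SVP in the gas phase.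

The second choice is the starting point. From where else can the height be counted? From the other starting point the same saddle point shows a barrier of 17.8 kcal/mol in electronic energy above the complex of the two partners at ωB97M-V/def2-TZVP//B3LYP-D3(BJ)/def2-SVP in the gas phase. The free energy from this zero is a barrier of 21.7 kcal/mol in free energy (harmonic, 1 atm) above the complex of the two partners at ωB97M-V/def2-TZVP//B3LYP-D3(BJ)/def2-SVP in the gas phase. How far apart do the two zeros lie on the geometry level? There, counted from the complex of the two partners the barrier in electronic energy at B3LYP-D3(BJ)/def2-SVP in the gas phase is 5.4 kcal/mol higher than counted from the separated molecules. One caution: in a basis of this size each partner borrows the other's basis functions once the two are close, which lowers the complex and the transition state by a few kcal/mol against the separated molecules (basis-set superposition).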